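`C[N@@+:8](c1ccccc1)([CH2:1][C:4]#[CH:2])[O-:3]>>C[N:8](c1ccccc1)[O:3][CH:2]=[C:4]=[CH2:1]`

`C[N@@+:8](CC#N)([CH2:1][C:4]#[CH:2])[O-:3]>>C[N:8](CC#N)[O:3][CH:2]=[C:4]=[CH2:1]`

The pair shown is made of two reactions of a single class: each time, from left to right as drawn, a [2,3] shift of propargylamine N-oxides to O-allenyl hydroxylamines.

Same in the phenyl member and the cyanomethyl member: a nitrogen N8 carrying a methyl group, the oxygen O3, and a three-carbon chain C1, C4, C2. On the left-hand side stands the N-oxide: N8 has a formal positive charge, O3 a formal negative charge, and the chain hangs from N8 through the methylene carbon C1, with C4 and the terminal C2 joined by a triple bond. On the right-hand side stands the O-allenyl hydroxylamine: N8 and O3 are neutral, and the chain hangs from O3 through C2, as an allene running C2, C4, C1. C2-O3 forms and C1-N8 breaks. C4-C1, single on the left, is a double bond on the right; C2-C4, triple on the left, is a double bond on the right.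

The one group that changes is on N8: a phenyl ring bound through a ring carbon in the phenyl member; in the cyanomethyl member, a cyanomethyl group bound through its methylene carbon, with the cyano group one carbon away from N8. On the left-hand side N8 is one end of C1-N8, so the group sits on an atom whose bond changes. On the right-hand side the group is on N8, next to O3 of C2-O3.

Either member's reaction energy is a difference between the reactant and the product, each at its lowest located minimum: right-hand side less left-hand side; neither the kind of energy nor the medium changes: each number is an electronic reaction energy in the gas phase; a difference of 1.0 kcal/mol or less is too close to call; above that, the lower reaction energy is the more negative or less positive one; structures are not part of the comparison: reactants and products are those optimised at B3LYP-D3(BJ)/def2-SVP for both levels.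

The phenyl member's reaction energy at B3LYP-D3(BJ)/def2-SVP amounts to -25.5 kcal/mol, the cyanomethyl member's to -23.4 kcal/mol: the phenyl member is lower in reaction energy by 2.1 kcal/mol.

For the reaction energy at ωB97M-V/def2-TZVP the calculation returns -18.3 kcal/mol for the phenyl member and -18.2 kcal/mol for the cyanomethyl member: too close to call, the difference being 0.1 kcal/mol.

The cyanomethyl member's reaction energy less the phenyl member's equals the energy of an exchange on paper, in which the cyanomethyl member's reaction runs forwards and the phenyl member's backwards.

Between B3LYP-D3(BJ)/def2-SVP and ωB97M-V/def2-TZVP the shifts in reaction energy are +7.2 kcal/mol for the phenyl member, +5.2 kcal/mol for the cyanomethyl member; the difference reads +2.1 kcal/mol at B3LYP-D3(BJ)/def2-SVP and +0.1 kcal/mol at ωB97M-V/def2-TZVP and so changes by 2.0 kcal/mol.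

In this class, where 46 pairs of 36 reactions are counted, signs aside, the median is 6.6 kcal/mol for a reaction energy's shift and 0.3 kcal/mol for a difference's change, and 1.1 kcal/mol bounds the change in eight pairs out of ten; a lower member is named at B3LYP-D3(BJ)/def2-SVP in 25 pairs; at ωB97M-V/def2-TZVP that member stays lower in 20, gives way in none, and the call is too close in 5; this pair is one of the pairs counted for the class.

If a pair is a new one of this class, the difference at B3LYP-D3(BJ)/def2-SVP is kept as the estimate at ωB97M-V/def2-TZVP, with 1.1 kcal/mol either way covering eight cases out of ten; in 20 of the 25 ranked pairs the lower member stays the same; for a single reaction energy the median shift is 6.6 kcal/mol: at least twice a difference's 0.3 kcal/mol; what is measured is the change of level, not the error of either level.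

This pair's own difference changes by 2.0 kcal/mol between the two settings, outside the rule's 1.1 kcal/mol; and a ranking is possible at B3LYP-D3(BJ)/def2-SVP (the phenyl member lower) but not at ωB97M-V/def2-TZVP.

How often such an estimate holds was counted on some computed cases of the class; for further cases it may hold less often.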